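Bonds to account for in `COC(=O)CC[C@:7]1([Cl:3])[N:2]=[N:8]1>>COC(=O)CC[C:7][Cl:3].[N:2]#[N:8]`: C7-N2 breaks, C7-N8 breaks, and the drawing shows no new bond between any two atoms. As drawn, from left to right, this step is a loss of dinitrogen from a diazirine to a carbene.

Notes to self on the reactant, `COC(=O)CCC1(Cl)N=N1`. Its ring has three atoms: one carbon and two nitrogens. With the labels in, `COC(=O)CC[C@:7]1([Cl:3])[N:2]=[N:8]1`, the ring carbon is C7 and the ring nitrogens are N2 and N8. N2 and N8 are joined by a double bond, and each of them has a single bond to C7. Neither nitrogen carries a substituent. C7 carries no hydrogen. Its four bonds go to N2, N8, Cl3 and a methylene carbon of the side chain. Besides the ring nitrogens, then, the reacting carbon bears one chlorine and that chain. The chain runs on through a second methylene group to a methyl ester group, with the two methylene groups between C7 and the ester group.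

Now the right-hand side, which has two molecules, where the left has one. `COC(=O)CC[C:7][Cl:3]` is the carbene: C7 keeps Cl3 and the chain, and has these two bonds and no others. Count the bonds at C7 across the arrow: four on the left, two on the right. `[N:2]#[N:8]` is dinitrogen, and it holds N2 and N8. N2-N8 is drawn double in the ring and triple in `[N:2]#[N:8]`. C7-Cl3 is drawn single on both sides of the arrow. Neither product has a ring. Both bonds that break end at C7, and each of them runs to a nitrogen. As drawn, the change sits at C7, N2 and N8. The two methylene groups, the carbonyl group and the methoxy end appear in the carbene as they appear in the diazirine.

How far a bond has come means the share that it has made of its change in Wiberg bond order between the path's two ends; energies are electronic, at B3LYP-D3(BJ)/def2-SVP, in the gas phase, counted from the minimum at the reactant end of the path. The step has a barrier of 33.6 kcal/mol and a reaction energy of +11.2 kcal/mol. At the saddle point C7-N2 measures 1.76 Å (bond order 0.64) and C7-N8 measures 2.06 Å (bond order 0.51). At the saddle point the two breaking bonds have come 40% of their way on the mean; its class, 58 steps computed alike, has a median of 39%, with eight of ten from 31% to 42%: this step lies inside that span. Of these steps the half with a reaction energy of +3.0 kcal/mol or under has its saddle points at a median of 35%, the other half at 41%: in this class the bonds have come less far at the saddle points of the steps with the lower reaction energies; this step is of the half with the higher reaction energies. Three classes, computed alike and ordered by their median reaction energies, each with that median and, behind it, the median of how far the bonds have come at its saddle points: a 1,3-dipolar cycloaddition of an azide to an alkyne, 156 steps: -66.5 kcal/mol, 22%; a retro-Diels-Alder loss of dinitrogen from a 3,6-dihydropyridazine to a diene, 337 steps: -31.5 kcal/mol, 39%; this step's class, 58 steps: +3.0 kcal/mol, 39%. In this step's class the bonds have come within 8 points of the class's median in eight of ten or more of the steps: so much to allow for on a next step of the class; less far the lower that next step's reaction energy. At the more reliable ωB97M-V/def2-TZVP the median reaction energy for this step's class would be about -2 kcal/mol in place of +3.0 kcal/mol, so over half of the steps counted for it are downhill, not uphill.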